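The reacting part of `C[N-:6][N+:5]#[C:8]C(F)(F)F` is a chain of three atoms: N6 carries a methyl group and a formal negative charge, N5 carries a formal positive charge and no substituent, and C8 carries a trifluoromethyl group. N5 and C8 are joined by a bond drawn triple. The second reactant, `COC(OC)[C:9]#[CH:2]`, has a terminal alkyne: C2 bears a hydrogen, and C9 bears a dimethoxymethyl group, a carbon with two methoxy groups and one hydrogen. The drawn product is `COC(OC)[c:9]1[n:6](C)[n:5][c:8](C(F)(F)F)[cH:2]1`, with a five-membered ring that holds two neighbouring nitrogens. Two bonds must form, C8-C2 and N6-C9. Each joins an end of the chain to an end of the alkyne: C8, with its trifluoromethyl group, meets C2, with its hydrogen, and N6, with its methyl group, meets C9, with its dimethoxymethyl group. In the product ring, C8 stands between N5 and C2, and C9 stands between N6 and C2. All four substituents stay on the atoms that carry them in the reactants. C8-N5 and C2-C9, both drawn triple in the reactants, appear as ring bonds in the product, and N5-N6 is a ring bond there too.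

The step drawn here, read from left to right, is a 1,3-dipolar cycloaddition of a nitrile imine to an alkyne.

Charges are IAO charges and bond orders are Wiberg bond orders in the IAO basis. The setting, unless another is named: electronic energy, B3LYP-D3(BJ)/def2-SVP, the gas phase, with a barrier measured from the complex of the two partners. The atom pairs to look at along the path are C8 with C2 and N6 with C9. 2% of the way along the stretch of the path in which the bonds change, the electronic energy at B3LYP-D3(BJ)/def2-SVP in the gas phase lies 5.7 kcal/mol above the complex of the two partners; C8-C2 measures 2.55 Å (bond order 0.09), N6-C9 measures 2.68 Å (0.07).

Where does the transition state lie? The transition state comes at 19% of the stretch of the path in which the bonds change.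

How high is the barrier? The calculation arrives at a barrier of 7.2 kcal/mol in electronic energy above the complex of the two partners at B3LYP-D3(BJ)/def2-SVP in the gas phase. Beside it stands a barrier of 10.0 kcal/mol in electronic energy above the complex of the two partners at ωB97M-V/def2-TZVP//B3LYP-D3(BJ)/def2-SVP in the gas phase.

How far have the two forming bonds changed at the transition state? The two forming bonds have made 14% of their change in bond order at the transition state, on average: by that measure (under 40% early, over 60% late) it is early; where it lies on the way, in per cent of the stretch, is another measure. The path has a single stage.

The atoms to read once more are C8 with C2 and N6 with C9, the two pairs that the ring closure joins. 99% of the way along the stretch of the path in which the bonds change, the electronic energy at B3LYP-D3(BJ)/def2-SVP in the gas phase lies 85.1 kcal/mol below the complex of the two partners; C8-C2 measures 1.45 Å (bond order 1.27), N6-C9 measures 1.47 Å (1.17). At 99% of that stretch the path is not yet at its end: the energy there lies 29.5 kcal/mol above the minimum at the product end of the path. The step has a reaction energy of -114.6 kcal/mol in electronic energy between the minima at the two ends of the path at B3LYP-D3(BJ)/def2-SVP in the gas phase.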